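As drawn, each reaction joins a diene to the same partner, `O=C/[CH:9]=[CH:7]/Cl`, which carries an aldehyde group on C9 and a chlorine on C7. The methoxy member starts from `[CH2:6]=[CH:5][C:3](=[CH2:1])OC` and the methyl member from `[CH2:6]=[CH:5][C:3](=[CH2:1])C`. The one change is the group on C3. C3 forms no new bond of its own. It is bonded to C1, one end of the diene, and through C5 to C6, the other end. Two bonds form, C6-C9 and C1-C7, and the reacting atoms make a ring of six atoms in an exo transition state, with the aldehyde carbonyl group s-cis to the C9-C7 double bond.

What should the change of group do? The forecaster reasoned that the oxygen of the methoxy group would donate strongly into the diene. It thought the methyl group would donate only weakly. The forecaster argued that a strong donor would bring the filled orbital of the diene closer to the empty orbital of the aldehyde partner. The forecaster judged that the comparison would come down to electron donation alone. The forecaster expected the methoxy diene to have the lower barrier. It guessed a definite size for that gap as well.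

Energies are given in electronic energy at ωB97M-V/def2-TZVP//B3LYP-D3(BJ)/def2-SVP in the gas phase, unless something else is named, and a barrier is counted from the separated molecules. On the direction of the effect, the blind forecast that the methoxy member would have the lower barrier holds: the barrier in electronic energy above the separated molecules at ωB97M-V/def2-TZVP//B3LYP-D3(BJ)/def2-SVP in the gas phase for the methyl member, 18.3 kcal/mol, is higher than that for the methoxy member, 17.1 kcal/mol. The barrier in electronic energy above the separated molecules at ωB97M-V/def2-TZVP//B3LYP-D3(BJ)/def2-SVP in the gas phase of the methoxy member lies 1.2 kcal/mol below that of the methyl member. The blind forecast of 2.5 kcal/mol for the gap by which the methoxy member would lie below the other, both barriers taken in electronic energy above the separated molecules at ωB97M-V/def2-TZVP//B3LYP-D3(BJ)/def2-SVP in the gas phase, came out 1.3 kcal/mol too large, which counts as a hit.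

How far has each new bond come at the transition state? The bond orders are of Wiberg's kind, in the IAO basis, at B3LYP-D3(BJ)/def2-SVP. Start with C1, the diene end bonded to C3, where C1-C7 forms. The two members are about the same in the mean share of their change in bond order that the two forming bonds have made and the share of its change in bond order that C1-C7 has made, all at the transition state.

What of C6, the diene end reached through C5? The new bond there is C6-C9. The share of its change in bond order that C6-C9 has made at the transition state of the methyl member, 24%, is larger than that at the transition state of the methoxy member, 16%.

Which of the two forming bonds has gone further in each member? C1-C7 is further along than C6-C9 at the transition state of the methoxy member. At the transition state of the methyl member, C1-C7 is further along than C6-C9.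

How evenly do the two forming bonds change? The synchronicity at the transition state of the methoxy member, 0.49, is smaller than that at the transition state of the methyl member, 0.69.

And where on the path does the saddle point lie? The transition state is early in both members.

Where does the step end? C5-C3 rises to a double bond in the ring of `CO[C:3]1=[CH:5][CH2:6][C@H:9](C=O)[C@@H:7](Cl)[CH2:1]1` and of `C[C:3]1=[CH:5][CH2:6][C@@H:9](C=O)[C@H:7](Cl)[CH2:1]1`, while C3-C1, C6-C5 and C9-C7 drop to single bonds. The reaction energy in electronic energy between the separate, relaxed molecules of the two sides at ωB97M-V/def2-TZVP//B3LYP-D3(BJ)/def2-SVP in the gas phase for the methyl member, -48.1 kcal/mol, is lower than that for the methoxy member, -46.4 kcal/mol.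

The method that supplied the geometries has its own pair of barriers, and the barrier in electronic energy above the separated molecules at B3LYP-D3(BJ)/def2-SVP in the gas phase for the methoxy member, 8.7 kcal/mol, is lower than that for the methyl member, 10.5 kcal/mol.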